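Notes to self, groups at the reacting atoms, read straight off the two left-hand molecules. In `[CH2:6]=[O+:1][O-:9]` the methylene carbon C6 has two hydrogens and is double-bonded to O1, which carries the formal plus charge and is joined to the terminal O9 with its formal minus charge. In `c1csc([CH:3]=[CH2:4])c1` C3 has one hydrogen and a thiophene ring, attached through the ring carbon next to sulfur, and is double-bonded to C4, a terminal methylene carbon. On the right-hand side stands `c1csc([C@@H:3]2[O:9][O:1][CH2:6][CH2:4]2)c1`. The step drawn here, read from left to right, is a 1,3-dipolar cycloaddition of a carbonyl oxide to an alkene.

The product is one neutral molecule with no formal charges on O1 or O9. Its new five-membered ring runs C3, O9, O1, C6, C4, with the two oxygens adjacent. C6-C4 forms, a new bond between the two methylene carbons. O9-C3 forms, a new bond between the terminal oxygen and the carbon bearing the thiophene ring. Gone are the two double bonds: C6-O1 drops to a single bond, and C4-C3 drops to a single bond. In the product C3 bears four different groups (hydrogen, the thiophene ring, O9 and C4), and the drawing gives it one configuration.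

Both levels are run on one set of geometries, from B3LYP-D3(BJ)/def2-SVP; each reaction energy is taken between the separate, relaxed molecules of the two sides; all energies are electronic energies in the gas phase. At B3LYP-D3(BJ)/def2-SVP this step's reaction energy is -64.1 kcal/mol; at ωB97M-V/def2-TZVP it is -69.1 kcal/mol, a shift of -5.0 kcal/mol. Among the 241 steps counted for this class, the same change of level shifts the reaction energy by -4.2 kcal/mol in the median, by -5.1 kcal/mol to -3.0 kcal/mol in eight of ten; among those counted, this step lies inside that span. As to a further step of the class, the estimate of the reaction energy at ωB97M-V/def2-TZVP is the value at B3LYP-D3(BJ)/def2-SVP less 4.2 kcal/mol, allowing 1.2 kcal/mol, that span's farthest reach from its median; the margin is on the shift between the two levels alone, not on how accurate either level is. For this step the rule yields -64.1 kcal/mol less 4.2 kcal/mol, that is -68.3 kcal/mol, against -69.1 kcal/mol at ωB97M-V/def2-TZVP; the two values lie 0.8 kcal/mol apart, inside the margin.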